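How high is the barrier of the step `Clc1ccccc1[S@:3]([CH2:9][CH:6]=[CH2:8])=[O:7]>>Clc1ccccc1[S:3][O:7][CH2:8][CH:6]=[CH2:9]`, and from which starting point and at which level of theory is that height counted?

As drawn, S3 carries three groups: an aryl ring with a chlorine ortho to the sulfur, the oxygen O7 and the allyl chain through its methylene carbon C9. C9 is joined to C6, and C6 is double-bonded to the terminal carbon C8. Only hydrogens sit on these three allyl carbons. Across the arrow, C9-S3 breaks and C8-O7 forms in the same step. C6-C9 rises to a double bond, while C8-C6 and S3-O7 each drop to a single bond. The reacting atoms S3, O7, C8, C6 and C9 form a ring of five atoms at the transition state.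

As drawn, from left to right, this step is a [2,3]-sigmatropic rearrangement of an allylic sulfoxide or selenoxide (the Mislow-Evans type).

The forecaster reasoned that the barrier would come mainly from stretching the sulfur-carbon bond and bending the sulfinyl oxygen toward the alkene end. It reasoned that the ortho chlorine would weaken that bond somewhat by drawing electron density from sulfur. The forecaster judged that the new carbon-oxygen bond would not fully repay the loss of the sulfinyl bond. The product should then lie uphill of the reactant.

To put numbers on the step, unless the sentence names something else, read every energy as electronic energy at ωB97M-V/def2-TZVP on geometries from B3LYP-D3(BJ)/def2-SVP in the gas phase and every barrier as measured from the reactant at its lowest located minimum. The calculation gives a barrier that comes to 24.5 kcal/mol in electronic energy above the reactant at its lowest located minimum at ωB97M-V/def2-TZVP//B3LYP-D3(BJ)/def2-SVP in the gas phase. The blind forecast of 23.0 kcal/mol for the barrier in electronic energy above the reactant at its lowest located minimum at ωB97M-V/def2-TZVP//B3LYP-D3(BJ)/def2-SVP in the gas phase was 1.5 kcal/mol too low, which counts as a hit.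

The path has a starting point of its own, and counting from there yields a barrier that comes to 23.5 kcal/mol in electronic energy above the minimum at the reactant end of the path at ωB97M-V/def2-TZVP//B3LYP-D3(BJ)/def2-SVP in the gas phase.

Now the level of theory. With the saddle point and the minima on both sides kept as optimised at B3LYP-D3(BJ)/def2-SVP, the barrier in electronic energy above the reactant at its lowest located minimum in the gas phase comes to 12.4 kcal/mol at B3LYP-D3(BJ)/def2-SVP, 19.7 kcal/mol at M06-2X/6-311+G(d,p), 23.6 kcal/mol at M06-2X/def2-TZVP and 24.5 kcal/mol at ωB97M-V/def2-TZVP. Taken as a shift, going from B3LYP-D3(BJ)/def2-SVP to M06-2X/6-311+G(d,p)//B3LYP-D3(BJ)/def2-SVP, in electronic energy in the gas phase, raises the barrier, counted from the reactant at its lowest located minimum, by 7.3 kcal/mol. In the same way, going from B3LYP-D3(BJ)/def2-SVP to M06-2X/def2-TZVP//B3LYP-D3(BJ)/def2-SVP, in electronic energy in the gas phase, raises the barrier, counted from the reactant at its lowest located minimum, by 11.2 kcal/mol.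

What remains is where the step leads. The path ends with a reaction energy of -0.8 kcal/mol in electronic energy between the minima at the two ends of the path at ωB97M-V/def2-TZVP//B3LYP-D3(BJ)/def2-SVP in the gas phase. The same two ends stand at a reaction energy of -10.5 kcal/mol in electronic energy between the minima at the two ends of the path at B3LYP-D3(BJ)/def2-SVP in the gas phase. The third count comes to a reaction energy of -0.4 kcal/mol in electronic energy between the reactant and the product, each at its lowest located minimum at ωB97M-V/def2-TZVP//B3LYP-D3(BJ)/def2-SVP in the gas phase. The blind forecast of 6.0 kcal/mol for the reaction energy in electronic energy between the reactant and the product, each at its lowest located minimum at ωB97M-V/def2-TZVP//B3LYP-D3(BJ)/def2-SVP in the gas phase was 6.4 kcal/mol too high. By experiment, the equilibrium between an allylic sulfoxide and its sulfenate usually lies on the side of the sulfoxide.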